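`CC(C)[C:7]#[N+:6][O-:5].COC[CH:3]=[CH2:4]>>COC[C@@H:3]1[C:7](C(C)C)=[N:6][O:5][CH2:4]1`

`FC(F)(F)[C:7]#[N+:6][O-:5].COC[CH:3]=[CH2:4]>>COC[C@H:3]1[C:7](C(F)(F)F)=[N:6][O:5][CH2:4]1`

Each of the two reactions drawn here, read from left to right, is a 1,3-dipolar cycloaddition of a nitrile oxide to an alkene.

The isopropyl member and the trifluoromethyl member share one alkene, methyl allyl ether, whose double bond C3-C4 carries a methoxymethyl group on C3 and ends in an unsubstituted methylene, C4. They also share the reacting array of the nitrile oxide: carbon C7 triply bonded to the positively charged nitrogen N6, which carries the negatively charged oxygen O5. In each reaction two new bonds form, C7-C3 and O5-C4, and the two reactants become one molecule. C3-C4 drops to a single bond. C7-N6, drawn triple in the nitrile oxide, stands as a double bond in the product. No bond is drawn as breaking. The one group that is changed stands on C7: an isopropyl group in the isopropyl member, a trifluoromethyl group in the trifluoromethyl member. This group is bonded directly to an atom at which a new bond forms, and it takes part in neither new bond itself. The products are isoxazolines, five-membered rings running C3, C7, N6, O5, C4, which keep the varied group on C7 and the methoxymethyl group on C3.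

Every barrier below is an electronic energy in the gas phase; for either member a barrier is the height above the separated molecules; two barriers that lie 1.0 kcal/mol or less apart count as too close to call; one set of geometries, from B3LYP-D3(BJ)/def2-SVP, serves both levels.

At B3LYP-D3(BJ)/def2-SVP the calculation gives 7.4 kcal/mol for the isopropyl member and 5.2 kcal/mol for the trifluoromethyl member; the trifluoromethyl member's is the lower by 2.2 kcal/mol.

For the isopropyl member the barrier at ωB97M-V/def2-TZVP is 12.6 kcal/mol, for the trifluoromethyl member it is 10.2 kcal/mol; the gap is 2.4 kcal/mol, and the lower barrier is the trifluoromethyl member's.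

With the change of level the isopropyl member's barrier moves by +5.2 kcal/mol and the trifluoromethyl member's by +5.0 kcal/mol; the gap, the trifluoromethyl member's barrier less the isopropyl member's, goes from -2.2 kcal/mol to -2.4 kcal/mol: a move of 0.2 kcal/mol.

Among 781 counted pairs that 884 reactions of the class form, a gap moves by 0.3 kcal/mol in the median where a barrier moves by 4.8 kcal/mol (sizes alone), and by 0.6 kcal/mol or less in eight pairs of ten; 445 of the pairs have a gap that is called at B3LYP-D3(BJ)/def2-SVP: at ωB97M-V/def2-TZVP the order is kept in 409 of these, turned round in none and too close to call in 36; this pair is among those counted.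

Should a further pair of this class come up, the gap at B3LYP-D3(BJ)/def2-SVP carries over to ωB97M-V/def2-TZVP as it is, within 0.6 kcal/mol in eight cases of ten; a barrier by itself moves by 4.8 kcal/mol in the median, at least twice as far as a gap (0.3 kcal/mol); what is counted is how the change of level carries through a pair, not the error of either level.

With 0.2 kcal/mol, the move of this pair's gap lies within the 0.6 kcal/mol that eight of ten keep; the pair's order holds: the trifluoromethyl member has the lower barrier at B3LYP-D3(BJ)/def2-SVP and at ωB97M-V/def2-TZVP.

How often such an estimate holds was counted on some computed cases of the class; for further cases it may hold less often.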